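In `C[C@H:8]1[C:2](=O)[CH:1]=[C:9]1c1ccccn1>>C/[CH:8]=[C:9](\c1ccccn1)[CH:1]=[C:2]=O`, a methyl group and one hydrogen sit on the stereocentre C8, and a pyridine ring, joined through the carbon next to its nitrogen, sits on C9. The step drawn here, read from left to right, is an electrocyclic ring opening of a cyclobutenone to a vinylketene. The reactant holds a four-membered carbocycle of C1, C2, C8 and C9, in which C2 is a ketone carbon bonded to C1 and C8, and C1, with one hydrogen, is double-bonded to C9. The C2-C8 bond breaks. C9-C8 rises to a double bond, C1-C9 drops to a single bond, and C2-C1 rises to a double bond. The product is an open chain ending at C2, which carries double bonds to C1 and to its oxygen. Across the double bond C9-C8, the methyl group stands on the same side as the pyridine ring, and the hydrogen on C8 stands on the same side as C1. The structures are the gas-phase ones throughout, and a solvent model is laid on them in single-point calculations; the zero of every barrier is the reactant at its lowest located minimum; the barriers told here are electronic energies, all at B3LYP-D3(BJ)/def2-SVP. For this step a barrier of 25.7 kcal/mol in the gas phase stands beside one of 27.2 kcal/mol in a conductor-like polarizable continuum model of acetonitrile: the change of medium shifts the barrier by +1.5 kcal/mol. Among the steps counted for the class, 919 in all, the shifts centre on a median of +1.4 kcal/mol, with eight of ten inside +0.4 kcal/mol to +2.1 kcal/mol; this step, itself counted, lies within that span. When a further step of the class is taken up, its barrier in the gas phase plus 1.4 kcal/mol stands for the one in the conductor-like model of acetonitrile; the margin that goes with the estimate is 1.0 kcal/mol (so far does the span reach from its median); such a margin leaves the continuum model's own error aside; more than half of the median shift is margin here (1.0 kcal/mol of 1.4 kcal/mol): the direction carries to a further step, the size much less so. On the present step 25.7 kcal/mol plus 1.4 kcal/mol comes out at 27.1 kcal/mol, beside 27.2 kcal/mol computed in the conductor-like model of acetonitrile, and that leaves 0.1 kcal/mol, inside the margin; the barrier in the gas phase, left as it is, lies 1.5 kcal/mol from the value computed in the conductor-like model of acetonitrile.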